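`O=[C:3]=[CH:2]F.C1COC(C[CH:1]=[O:6])O1>>O=[C:3]1[C@@H:2](F)[C@@H:1](CC2OCCO2)[O:6]1`

`O=[C:3]=[CH:2]Cl.C1COC(C[CH:1]=[O:6])O1>>O=[C:3]1[C@H:2](Cl)[C@H:1](CC2OCCO2)[O:6]1`

Taken from left to right as drawn, the one reaction is a [2+2] cycloaddition of a ketene with a carbonyl compound to a beta-lactone and so is the other.

One group separates the two drawings: the fluoro member carries a fluoro group where the chloro member carries a chloro group. Each left-hand side holds two molecules, a monosubstituted ketene and the same aldehyde. In the ketene, C2 bears the changed group and one hydrogen and is double-bonded to C3, which is double-bonded to its own oxygen as well. In the aldehyde, C1 is double-bonded to O6 and bears a methylene link to a dioxolane ring. Each right-hand side holds one molecule, built on a four-membered ring of C1, C2, C3 and O6, with the dioxolane arm on C1. Two bonds form in both members: C2-C1 and C3-O6. C2-C3 drops to a single bond, and C1-O6 drops to a single bond. The changed group stands on C2 on both sides, directly on an atom whose bonds change. On the right-hand side it is a ring substituent, with C1 and C3 as the neighbours of its carbon. C2 and C1 are new stereocentres in each product, each drawn with a defined configuration.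

Either member's reaction energy is a difference between the separate, relaxed molecules of the two sides: right-hand side less left-hand side; which member has the lower, that is the more negative, reaction energy is said only for differences above 1.0 kcal/mol; the structures of reactants and products were optimised once, at B3LYP-D3(BJ)/def2-SVP, and their harmonic frequencies come from that level too; what is compared throughout is the reaction energy at B3LYP-D3(BJ)/def2-SVP in the gas phase; the conditions behind a free energy are an ideal gas at 1 atm for each molecule, and 298.15 K; where two molecules become one, the free motion of two is traded for vibration in one, and the entropy so lost puts the reaction energy in free energy above the electronic one.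

In electronic energy the reaction energy of the fluoro member is -46.0 kcal/mol and that of the chloro member -38.9 kcal/mol; the fluoro member's reaction energy is the lower of the two, by 7.1 kcal/mol.

For the reaction energy in free energy the calculation returns -27.0 kcal/mol for the fluoro member and -20.3 kcal/mol for the chloro member: a difference of 6.7 kcal/mol, and the fluoro member lies lower.

Run the chloro member's reaction forwards and the fluoro member's backwards, on paper: the energy of that exchange is the chloro member's reaction energy less the fluoro member's.

The shifts from electronic energy to free energy are +19.0 kcal/mol (the fluoro member) and +18.6 kcal/mol (the chloro member); that takes the difference from +7.1 kcal/mol to +6.7 kcal/mol: a change of 0.4 kcal/mol.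

In this class, where 461 pairs of 357 reactions are counted, the median shift of a reaction energy is 18.1 kcal/mol in size, the median change of a difference 0.3 kcal/mol; eight in ten differences change by 0.7 kcal/mol or less; a lower member is named in electronic energy in 393 pairs; in free energy that member stays lower in 378, gives way in none, and the call is too close in 15; this pair was itself counted.

For a pair of the class that was not counted, the difference in electronic energy serves as the estimate in free energy, to within 0.7 kcal/mol eight times out of ten; the lower member stays the lower in 378 of 393 pairs that can be ranked; for a single reaction energy the median shift is 18.1 kcal/mol, two times the difference's 0.3 kcal/mol or more; the 0.7 kcal/mol reflects how the differences scatter, not how accurate the harmonic treatment is.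

In this pair the difference changes by 0.4 kcal/mol, within the rule's 0.7 kcal/mol; in electronic energy as in free energy, the lower reaction energy belongs to the fluoro member.

How often such an estimate holds was counted on some computed cases of the class; for further cases it may hold less often.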